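`[c:6]1(-[c:5]2[c:9](ccc[cH:8]2)[CH2:2]OC(C)(C)C)[n:1]2[n:10]c(NC(=O)C3CC3)nc2cc[cH:7]1`

A: The part that moves is the bond C5-C6, which joins the benzene ring to the fused bicycle in this molecule: `[c:6]1(-[c:5]2[c:9](ccc[cH:8]2)[CH2:2]OC(C)(C)C)[n:1]2[n:10]c(NC(=O)C3CC3)nc2cc[cH:7]1`.

B: The motion is a turn about the bond linking two aromatic rings, through the flat form.

A: Read the drawing around that bond for me. The benzene ring carries a tert-butoxymethyl arm on C9, and the five-membered ring of the bicycle carries an amide that ends in a cyclopropane ring. Which atoms flank the axis?

B: Next to the axis, C8 bears a hydrogen, C9 bears a methylene carbon, C7 bears a hydrogen and N1 belongs to a fused ring.

A: Which method supplied the figures we are about to read?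

B: Both energies and geometries were computed with OrbMol v2, which is a neural network potential. Let us take the blind forecast before any of them.

A: The forecaster, shown only the drawing and the motion, took this for a biaryl with a single real ortho substituent and a peri-like neighbour in N10 beyond N1. It judged the methylene on C9 pressing against H7 on C7 to be the main clash in the flat form, a contact that would widen the angles at C5 and C6 and stretch the bond between the rings. It reasoned that the methylene could turn its hydrogens to straddle H7, with the oxygen and the tert-butyl group out of the plane, so that the large end added little. The other edge looked much softer to it, for H8 passed N1, which has no hydrogen, and the fused ring splayed N10 away, leaving room for the whole aryl to tilt. It therefore placed the barrier slightly above that of an ortho-methyl biphenyl and below that of a comparable aryl naphthalene. It also pictured the start as strongly twisted but short of perpendicular, as some conjugation and the contact of H8 with nitrogen favoured partial flattening.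

B: Now the calculation, beginning with the geometry. At the saddle point C9 faces C7 and C8 faces N1. The twist of one ring against the other reads 4° at the saddle, against about 75° before the turn and about 55° after the turn. The guess for the twist at the start, 63°, lay about 12° too narrow.

A: What stands behind those geometries?

B: The potential imitates ωB97M-V in def2-TZVPD.

A: What do the contacts look like as the rings pass each other?

B: Where C9 passes C7, the nearest approach is H2···H7 at 1.81 Å. On the edge where C8 faces N1, the closest contact at the saddle point is H8···N10 at 1.95 Å. Before the turn the angle C9-C5-C6 is 120°, at the saddle point 124°, after the turn 121°. C5-C6 passes from 1.48 Å through 1.50 Å at the saddle to 1.48 Å. The dihedral angle C9-C5-C6-N1 is 176° at the saddle.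

A: And what does the turn cost?

B: Barriers start from the starting form, in gas-phase electronic energy. The turn demands a climb of 11.3 kcal/mol to the saddle point. A single starting conformer stands behind the barrier. On the barrier the forecaster gave 10.0 kcal/mol, which is 1.3 kcal/mol too low.

A: How do the two ends of the path compare?

B: End minus start is 0.7 kcal/mol, too little to call one the lower.

A: Did the study follow every path between them?

B: A second flat form, C9 beside N1, was left out.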